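The forecaster could see the structures, the bonds that change, the level and the medium, and it could see no number of the calculation. The reaction as drawn is `N[CH:4]=[O:5].C[CH:9]1N[C:3]1(C)[OH:2]>>C[CH:9](N[C:3](C)=[O:2])[CH:4](N)[OH:5]`. Here partner A is `C[CH:9]1N[C:3]1(C)[OH:2]`, which bears O2, C3, H2 and C9, and partner B is `N[CH:4]=[O:5]`, which bears C4 and O5.

What do the structures say? Partner A holds a three-membered ring of C9, C3 and a nitrogen. C3 carries a methyl group and the hydroxyl group O2-H2, and C9 carries a methyl group. Partner B has the carbonyl C4-O5, with an amino group on C4. Reading across the arrow, C4-C9 and O5-H2 form, while C9-C3 and O2-H2 break. C3-O2 rises to a double bond and C4-O5 drops to a single bond. The reacting atoms form a ring of six atoms.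

What would such a step cost? The forecaster pictured one motion in which the ring opens and partner A adds across the carbonyl of partner B. It expected the opening of the ring and the new amide carbonyl at C3 to help. The forecaster reasoned that C4 would be a poor partner for a new carbon-carbon bond. It also argued that the amino group would make that carbonyl less electrophilic. The proton would have to travel between two oxygens with no catalyst to assist it. The forecaster inferred its figure for the barrier from these costs.

What of the geometry? The forecaster argued that the new carbon-carbon bond would be somewhat long because the ring opening would lead. It expected the proton to sit between the two oxygens and slightly closer to O2. The forecaster concluded that the transition state would be central because the ring bond would be stretched while the new bond stayed long.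

How high is the climb? What follows is electronic energy at B3LYP-D3(BJ)/def2-SVP in the gas phase wherever nothing else is named, with each barrier counted from the separated molecules. The calculation arrives at a barrier in electronic energy above the separated molecules at B3LYP-D3(BJ)/def2-SVP in the gas phase that comes to 32.4 kcal/mol; the blind forecast of 39.0 kcal/mol for the barrier in electronic energy above the separated molecules at B3LYP-D3(BJ)/def2-SVP in the gas phase was 6.6 kcal/mol too high.

Where does the new carbon-carbon bond stand? The optimised structure has a C4-C9 distance of 2.28 Å at the transition state. The forecast of 2.10 Å for C4-C9 was 0.18 Å too short. For comparison, there is a C4-C9 distance of 1.54 Å at the product end of the path.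

And the oxygen that receives the proton? Its computed geometry has an O5-H2 distance of 1.09 Å at the transition state; the forecast of 1.20 Å for O5-H2 was 0.11 Å too long. The reference for this bond is an O5-H2 distance of 0.97 Å at the product end of the path.

The two bonds on the other side of the ring remain. On the ring side stand a C9-C3 distance of 1.51 Å at the reactant end of the path and a C9-C3 distance of 1.88 Å at the transition state. On the hydroxyl side stand an O2-H2 distance of 0.98 Å at the reactant end of the path and an O2-H2 distance of 1.34 Å at the transition state. The forecast that the proton would sit slightly closer to O2 does not hold: it sits closer to O5.

Bond orders and charges come next, and by bond order is meant the Wiberg bond order in the IAO basis, by charge the IAO charge. Among the bonds that form, the bond order of C4-C9 at the transition state, 0.35, is smaller than that of O5-H2, 0.55. Among those that break, the bond order of C9-C3 at the transition state, 0.44, is larger than that of O2-H2, 0.31. The two carbon-oxygen bonds show C3-O2 with a bond order of 1.38 at the transition state and C4-O5 with a bond order of 1.25.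

Which way does charge move between the partners? The frontier orbitals in question are the HOMO of partner A at -6.3 eV and the LUMO of partner B at 0.7 eV. The gap from the HOMO of partner A to the LUMO of partner B, 7.0 eV, is smaller than the gap from the HOMO of partner B to the LUMO of partner A, 8.2 eV. Partner A has given up 0.04 e of charge at the transition state, and partner B has taken up 0.04 e of charge at the transition state. The ring carbon has C3 with a charge of 0.30 e at the reactant end of the path and C3 with a charge of 0.41 e at the transition state. The carbonyl carbon has C4 with a charge of 0.32 e at the reactant end of the path and C4 with a charge of 0.26 e at the transition state.

Which atoms carry the motion across the barrier? The calculation shows a single imaginary frequency of 656i cm-1. O2-H2 makes up 51% of the stretching of the four forming and breaking bonds in the imaginary mode, and O5-H2 makes up 28% of the stretching of the four forming and breaking bonds in the imaginary mode. C9-C3 makes up 12% of the stretching of the four forming and breaking bonds in the imaginary mode, and C4-C9 makes up 8% of the stretching of the four forming and breaking bonds in the imaginary mode.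

How far has each bond come? C4-C9 has covered 37% of the way to its product bond order at the transition state, and O5-H2 has covered 61% of the way to its product bond order. O5-H2 is further along than C4-C9 at the transition state. C9-C3 has covered 52% of the way to its product bond order at the transition state, and O2-H2 has covered 60% of the way to its product bond order. The four forming and breaking bonds have made 53% of their change in bond order on average, with a synchronicity of 0.90 at the transition state.

What sort of transition state is this? The path has a single stage. The blind forecast that the transition state would be central holds: the saddle point is central. On the same geometries the more reliable ωB97M-V/def2-TZVP gives this step a barrier of 41.1 kcal/mol.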